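Exam question: for the step `COC(=O)[N:9]=[N+:2]=[N-:7].C[CH:4]=[CH2:8]>>COC(=O)[N:9]1[N:2]=[N:7][C@H:4](C)[CH2:8]1`, name the bonds that change, then follow the path from the reactant end to the product end and state where the transition state lies and how high the barrier stands.

Answer: two bonds have to be made, N9-C8 and N7-C4, and none is drawn as breaking. N9-N2 drops to a single bond, and C8-C4 drops to a single bond. In the azide `COC(=O)[N:9]=[N+:2]=[N-:7]` the chain of three nitrogens runs N9, N2, N7. N9 carries the ester group, N2 bears a formal plus charge and N7, the terminal atom, a formal minus charge. In the alkene `[CH2:8]=[CH:4]C` the double bond joins C4, which carries the methyl group, to C8, the methylene end. The new bonds therefore tie the nitrogen with the ester group to the methylene end, and the terminal nitrogen to the carbon with the methyl group. The drawn product `COC(=O)[N:9]1[CH2:8][C@@H:4](C)[N:7]=[N:2]1` holds a ring of five atoms, N9, N2, N7, C4 and C8, and no formal charges. The ester group stays on N9, the methyl group stays on C4, and N2 and N7 are joined by a double bond. C4 now bears four different groups: N7, C8, the methyl group and a hydrogen.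

As drawn, from left to right, this step is a 1,3-dipolar cycloaddition of an azide to an alkene.

At the transition state the reacting atoms form a ring of five atoms. The path runs in one stage. Throughout, the setting, unless another is named: electronic energy, B3LYP-D3(BJ)/def2-SVP, the gas phase, with a barrier measured from the complex of the two partners. Also, by bond order is meant the Wiberg bond order in the IAO basis.

Where does the transition state lie? The transition state is reached at 45% of the stretch of the path in which the bonds change. The atoms to look at there are N9, C8, N7 and C4: 45% into the stretch of the path in which the bonds change, the electronic energy at B3LYP-D3(BJ)/def2-SVP in the gas phase stands at 19.3 kcal/mol above the complex of the two partners; N9-C8 is 2.17 Å long (bond order 0.31), N7-C4 is 2.15 Å long (0.35). How far have the two forming bonds changed at this point? The two forming bonds have made 34% of their change in bond order at the transition state, on average: by that measure (under 40% early, over 60% late) it is early; where it lies on the way, in per cent of the stretch, is another measure. How high is the barrier? The climb comes out as a 19.3 kcal/mol barrier in electronic energy above the complex of the two partners at B3LYP-D3(BJ)/def2-SVP in the gas phase. Beside it stands a 24.9 kcal/mol barrier in electronic energy above the complex of the two partners at ωB97M-V/def2-TZVP//B3LYP-D3(BJ)/def2-SVP in the gas phase.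

Next, look again at N9-C8 and N7-C4: 97% into the stretch of the path in which the bonds change, the electronic energy at B3LYP-D3(BJ)/def2-SVP in the gas phase stands at 11.9 kcal/mol below the complex of the two partners; N9-C8 is 1.63 Å long (bond order 0.88), N7-C4 is 1.57 Å long (0.92). The path goes on beyond the point at 97% of that stretch: the energy there is still 11.9 kcal/mol above the minimum at the product end of the path. The calculation gives a reaction energy of -23.8 kcal/mol in electronic energy between the minima at the two ends of the path at B3LYP-D3(BJ)/def2-SVP in the gas phase.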